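`CCOC(=O)[C:1]#[N+:9][S-:2].CC[C:4]#[C:5]C(=O)OC`

Are C1-C5 and S2-C4 the bonds that have to be made in `CCOC(=O)[C:1]#[N+:9][S-:2].CC[C:4]#[C:5]C(=O)OC>>CCOC(=O)[c:1]1[n:9][s:2][c:4](CC)[c:5]1C(=O)OC`, and does any bond have to break?

As drawn, from left to right, this step is a 1,3-dipolar cycloaddition of a nitrile sulfide to an alkyne.

What is the molecule on the left that holds C1? `CCOC(=O)[C:1]#[N+:9][S-:2]` is the nitrile sulfide, a chain of C1, N9 and S2. C1 and N9 share a triple bond, N9 bears a formal positive charge and S2 a formal negative charge. C1 carries an ethyl ester group through its carbonyl carbon, and S2 carries no further group.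

What is its partner? `CC[C:4]#[C:5]C(=O)OC` is the alkyne, with C5 and C4 joined by the triple bond. C4 carries an ethyl group, and C5 carries a methyl ester group through its carbonyl carbon.

What stands on the right? `CCOC(=O)c1nsc(CC)c1C(=O)OC` is an isothiazole, a five-membered ring of three carbons, one nitrogen and one sulfur, and it bears no formal charge.

Which bonds are new? C1-C5 forms and S2-C4 forms, and these two bonds join the two molecules at both ends. C5 thus takes the carbon end of the nitrile sulfide as its new partner, and C4 takes the sulfur end.

Which bonds are gone? No atom leaves its partner, and no bond breaks. C1-N9 and C5-C4 are triple bonds on the left and ring bonds on the right.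

What sits at the reacting atoms on the right? The ethyl ester group on C1 and the methyl ester group on C5 stand on neighbouring ring atoms, and the ethyl group on C4 stands next to S2.

Reaction energies are differences between the separate, relaxed molecules of the two sides; one set of geometries, optimised at B3LYP-D3(BJ)/def2-SVP, serves both levels; all energies are electronic energies in the gas phase.

This step's reaction energy is -86.7 kcal/mol at B3LYP-D3(BJ)/def2-SVP and -82.9 kcal/mol at B3LYP-D3(BJ)/def2-TZVP: the reaction energy shifts by +3.8 kcal/mol.

In this class, with 396 steps counted, the same change of level shifts the reaction energy by +3.0 kcal/mol in the median, by +1.8 kcal/mol to +4.3 kcal/mol in eight of ten; among those counted, this step lies inside that span.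

For a further step in this class, add 3.0 kcal/mol to the value at B3LYP-D3(BJ)/def2-SVP, and the result estimates its reaction energy at B3LYP-D3(BJ)/def2-TZVP, with a margin of 1.3 kcal/mol, that span's farthest reach from its median; such a margin covers the move from one level to the other and says nothing of the error left at the second.

Applied to this step, the rule turns -86.7 kcal/mol into -83.7 kcal/mol (plus 3.0 kcal/mol); the value computed at B3LYP-D3(BJ)/def2-TZVP is -82.9 kcal/mol, a gap of 0.8 kcal/mol, inside the margin. This step's reaction energy is better taken from ωB97M-V/def2-TZVP, which on the same geometries gives -95.0 kcal/mol.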